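`O=[N+]([O-])c1ccc([C@H:6]2[CH:7]=[CH:3][S:8]2)cc1`

The bonds to be made and broken lie among the labelled atoms S8, C6, C7 and C3 of the reaction `O=[N+]([O-])c1ccc([C@H:6]2[CH:7]=[CH:3][S:8]2)cc1>>O=[N+]([O-])c1ccc(/[CH:6]=[CH:7]/[CH:3]=[S:8])cc1`. The step drawn here, read from left to right, is a four-electron ring opening of a 2H-thiete. The reactant is a four-membered ring of three carbons and one sulfur, with a para-nitrophenyl group on its one saturated carbon. In this ring S8 is bonded to C6 and to C3. C6 carries the aryl group and one hydrogen besides its bonds to S8 and C7, and it is the stereocentre of the reactant. C7 and C3 each carry one hydrogen. The product is an open chain, an unsaturated thioaldehyde with the aryl group at one end and sulfur at the other. The bond that breaks is S8-C6, and no two atoms that stand apart in the reactant are bonded in the product. C6-C7 rises to a double bond, C3-C7 drops to a single bond, and S8-C3 rises to a double bond. S8 is now terminal, bonded to C3 alone. C6 is no longer a stereocentre, and the aryl group and C3 are drawn trans about C6-C7. The two levels differ in how the energy is computed, not in the structures: the geometries are those of B3LYP-D3(BJ)/def2-SVP; reaction energies are differences between the reactant and the product, each at its lowest located minimum; all energies are electronic energies in the gas phase. For this step the calculation gives a reaction energy of -7.8 kcal/mol at M06-2X/def2-TZVP and of -5.8 kcal/mol at ωB97M-V/def2-TZVP; that is a shift of +2.0 kcal/mol. Over 106 counted steps of this class, the median shift is +1.4 kcal/mol, with eight of ten between +0.6 kcal/mol and +2.1 kcal/mol; among those counted, this step lies inside that span. For a further step of this class, add 1.4 kcal/mol to its reaction energy at M06-2X/def2-TZVP to estimate the one at ωB97M-V/def2-TZVP; 0.8 kcal/mol is the margin, that span's farthest reach from its median; what the margin covers is the shift's spread among the counted steps, not the error of either level; 0.8 kcal/mol of margin on a median of 1.4 kcal/mol is more than half: what carries to a further step is the direction of the shift more than its size. For this step the rule yields -7.8 kcal/mol plus 1.4 kcal/mol, that is -6.4 kcal/mol; the value computed at ωB97M-V/def2-TZVP is -5.8 kcal/mol; the two values lie 0.6 kcal/mol apart, inside the margin; if the 1.4 kcal/mol is left out, the gap comes to 2.0 kcal/mol.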